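One diene, `Cl[C:6]1=[CH:3][CH:1]=[CH:8]C1`, and one alkene, `NC(=O)[CH:9]=[CH2:4]`, are the starting structures for all four paths here. What differs is how their ends meet and by which name, endo or exo, each path goes. Start with the diene. C6 carries the chlorine, C8 is the other end of the diene, and C3 and C1 stand between them. On the alkene, C9 carries the amide group and C4 is the methylene end.

There are two ways to pair those ends. In the ortho paths C6 bonds to C9 and C8 bonds to C4, and the chlorine and the amide group land on neighbouring ring carbons. In the meta paths C6 bonds to C4 and C8 bonds to C9, and C4 stands between the carbon with the chlorine and the carbon with the amide group. Whichever pairing it is, two new carbon-carbon bonds form, C3-C1 rises to a double bond, C6-C3 and C1-C8 drop to single bonds, and C4-C9 drops to a single bond. Each pairing then goes by two names, endo and exo, with the same bonds changing and a different stereoisomer at the end. That makes four products to keep apart, and a chemist planning this reaction has three things to ask. Which pairing of ends has the smaller barrier? Within a pairing, how do endo and exo compare? And how evenly do the two new bonds grow on the way up?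

Take the transition states one at a time. In each of them the reacting atoms form a ring of six atoms. The endo meta structure has lengths of 2.12 Å for C6-C4 and 2.34 Å for C8-C9 at the transition state of the endo meta path. How far have the new bonds come by then? The bond orders are of Wiberg's kind, in the IAO basis, at B3LYP-D3(BJ)/def2-SVP. On that measure, the two forming bonds have made 37% of their change in bond order on average at the transition state of the endo meta path. The endo ortho structure, with the other pairing of ends, has lengths of 2.37 Å for C6-C9 and 2.10 Å for C8-C4 at the transition state of the endo ortho path, and there the two forming bonds have made 37% of their change in bond order on average. Moving to the exo name, the meta structure has lengths of 2.13 Å for C6-C4 and 2.33 Å for C8-C9 at the transition state of the exo meta path, and the two forming bonds have made 38% of their change in bond order on average. The exo ortho structure has lengths of 2.41 Å for C6-C9 and 2.09 Å for C8-C4 at the transition state of the exo ortho path, and the two forming bonds have made 37% of their change in bond order on average.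

Now the question a chemist cares about: how high is each barrier? Barriers are counted from the separated molecules; unless something else is named they are given in electronic energy, in the gas phase, at ωB97M-V/def2-TZVP//B3LYP-D3(BJ)/def2-SVP. The four paths line up, in rising order of the barrier in electronic energy above the separated molecules at ωB97M-V/def2-TZVP//B3LYP-D3(BJ)/def2-SVP in the gas phase: the endo ortho path, 11.7 kcal/mol; the exo ortho path, 12.8 kcal/mol, and the endo meta path, 13.2 kcal/mol, and the exo meta path, 13.3 kcal/mol, about the same. Within the ortho pairing, the endo ortho path is favoured over the exo ortho path, of the paths computed. In numbers, the barrier in electronic energy above the separated molecules at ωB97M-V/def2-TZVP//B3LYP-D3(BJ)/def2-SVP in the gas phase of the endo ortho path lies 1.1 kcal/mol below that of the exo ortho path. Staying with the endo name and changing the pairing, the barrier in electronic energy above the separated molecules at ωB97M-V/def2-TZVP//B3LYP-D3(BJ)/def2-SVP in the gas phase of the endo meta path lies 1.5 kcal/mol above that of the endo ortho path. Against the exo meta path, the barrier in electronic energy above the separated molecules at ωB97M-V/def2-TZVP//B3LYP-D3(BJ)/def2-SVP in the gas phase of the endo ortho path lies 1.6 kcal/mol below that of the exo meta path. The series spans a range of 1.6 kcal/mol between the lowest and the highest value of the barrier in electronic energy above the separated molecules at ωB97M-V/def2-TZVP//B3LYP-D3(BJ)/def2-SVP in the gas phase in the series.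

What do the transition states look like side by side? Where do they stand on the way from the starting molecules to the product? The transition state is early in all four paths. And how evenly do the two new bonds share the work in each structure? In rising order of the synchronicity at the transition state: the exo ortho path, 0.78, and the endo ortho path, 0.79, about the same; the endo meta path, 0.85, and the exo meta path, 0.87, about the same.

That leaves the four products. Product `NC(=O)[C@H]1C[C@@]2(Cl)C=C[C@@H]1C2` shows a reaction energy on the endo meta path of -31.8 kcal/mol in electronic energy between the separate, relaxed molecules of the two sides at ωB97M-V/def2-TZVP//B3LYP-D3(BJ)/def2-SVP in the gas phase. Product `NC(=O)[C@H]1C[C@H]2C=C[C@]1(Cl)C2` shows a reaction energy on the endo ortho path of -33.3 kcal/mol in electronic energy between the separate, relaxed molecules of the two sides at ωB97M-V/def2-TZVP//B3LYP-D3(BJ)/def2-SVP in the gas phase. Product `NC(=O)[C@H]1C[C@]2(Cl)C=C[C@H]1C2` shows a reaction energy on the exo meta path of -32.5 kcal/mol in electronic energy between the separate, relaxed molecules of the two sides at ωB97M-V/def2-TZVP//B3LYP-D3(BJ)/def2-SVP in the gas phase. Product `NC(=O)[C@H]1C[C@@H]2C=C[C@@]1(Cl)C2` shows a reaction energy on the exo ortho path of -32.8 kcal/mol in electronic energy between the separate, relaxed molecules of the two sides at ωB97M-V/def2-TZVP//B3LYP-D3(BJ)/def2-SVP in the gas phase.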